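Seeing `COC(=O)[C:4](/[CH:6]=[N:8]/C(C)C)=[N+:2]=[N-:1]>>COC(=O)[c:4]1[cH:6][n:8](C(C)C)[n:1][n:2]1`, the forecaster thought of the imine nitrogen N8 and its lone pair, which should attack the terminal nitrogen N1 of the diazo group. The step drawn here, read from left to right, is a ring closure of an alpha-diazoimine to a 1,2,3-triazole.

Take the chain as drawn. The ester group sits on C4, and C4 also carries the diazo unit, with N2 in the middle and N1 at the end. N2 bears the plus charge and N1 the minus charge. C4 is joined to C6, C6 is double-bonded to N8, and N8 carries the isopropyl group. The chain runs N1, N2, C4, C6, N8, so joining its two ends closes a ring. N8-N1 is the one bond drawn as new, and no bond is drawn as broken. The product `COC(=O)c1cn(C(C)C)nn1` is a five-membered ring with the ester group and the isopropyl group still in place.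

The forecaster reasoned that the electrons of the diazo and imine units would simply shift round into the new ring. It expected the lone pair on N8 to lie on the same side as the diazo carbon, within reach of N1 once the chain closed up. The orbitals should already be lined up, and no bond should need stretching. The main cost should be bending the linear diazo unit and bringing the two ends together. The forecaster thought the ester group would stabilise the open form and push the barrier up somewhat. The forecaster judged the diazo compound to be a high-energy starting point and the ring to be a strongly stabilised end point, so the step should run strongly downhill. The transition state should then look like the reactant and count as early, with the ring still open and N8-N1 well beyond a bonded length. The barrier figure should come from weighing the driving force against the ester effect and the bending cost.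

Now to the calculation. The level is ωB97M-V/def2-TZVP//B3LYP-D3(BJ)/def2-SVP in the gas phase and the energies are given in electronic energy, unless something else is named; a barrier is counted from the minimum at the reactant end of the path. The step as a whole has a reaction energy in electronic energy between the minima at the two ends of the path at ωB97M-V/def2-TZVP//B3LYP-D3(BJ)/def2-SVP in the gas phase that comes to -22.0 kcal/mol. To reach the transition state from the open chain takes a barrier of 9.4 kcal/mol in electronic energy above the minimum at the reactant end of the path at ωB97M-V/def2-TZVP//B3LYP-D3(BJ)/def2-SVP in the gas phase. The blind forecast of 16.0 kcal/mol for the barrier in electronic energy above the minimum at the reactant end of the path at ωB97M-V/def2-TZVP//B3LYP-D3(BJ)/def2-SVP in the gas phase lies 6.6 kcal/mol over the calculated value.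

Turning to the saddle point itself, the calculation finds a single imaginary frequency of 156i cm-1. The path runs in two stages through a single transition state, with no minimum between them.

Next comes the new bond. The finished ring has an N8-N1 distance of 1.35 Å at the product end of the path. The optimised transition state has an N8-N1 distance of 2.26 Å at the transition state. The forecast of 2.05 Å for N8-N1 is 0.21 Å shorter than the calculated value.

By bond order is meant the Wiberg bond order in the IAO basis, by charge the IAO charge, at B3LYP-D3(BJ)/def2-SVP. The two atoms of the new bond carry charges. N8 has a charge of -0.30 e on N8 at the reactant end of the path and a charge of -0.25 e on N8 at the transition state. N1 has a charge of -0.04 e on N1 at the reactant end of the path and a charge of -0.02 e on N1 at the transition state.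

The nitrogen end of the chain shows an N8-N1 bond order of 0.31 and an N2-N1 bond order of 2.25. The carbon part of the chain shows an N8-C6 bond order of 1.78 and a C6-C4 bond order of 1.13. N8-N1 stands at 22% of its change in bond order. As for the look of the transition state, the blind forecast that the transition state would be early holds: this is an early transition state.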